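In `CO[C:8](=[CH2:1])[O:7][CH2:3]/[CH:2]=[CH:4]/C(F)(F)F` the oxygen O7 links two unsaturated parts. On one side stands C8, which carries a methoxy group and a double bond to the terminal methylene carbon C1. On the other side stands the methylene carbon C3, joined to C2, which is doubly bonded to C4. C4 carries the trifluoromethyl group. Counted along the chain, C1, C8, O7, C3, C2 and C4 follow one another, so the two ends C1 and C4 are able to meet. The product `CO[C:8]([CH2:1][C@H:4](C(F)(F)F)[CH:2]=[CH2:3])=[O:7]` shows what has happened. C1-C4 forms and O7-C3 breaks. C8-O7 rises to a double bond, giving the carbonyl of a methyl ester, and C3-C2 rises to a double bond, giving a terminal vinyl group. C1-C8 drops to a single bond, and C2-C4 drops to a single bond. C4 becomes a stereocentre that bears hydrogen, the trifluoromethyl group, the vinyl group and the methylene carbon C1. At the saddle point the reacting atoms form a ring of six atoms, in a boat shape.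

How high does this saddle point lie above the reactant, and what does the step give back? How does the answer depend on the level that is asked? The saddle point and the minima on both sides were optimised at B3LYP-D3(BJ)/def2-SVP, and every other level is a single point on those structures. For what follows, energies are given in electronic energy at B3LYP-D3(BJ)/def2-SVP in the gas phase, unless something else is named, and a barrier is counted from the reactant at its lowest located minimum. The optimising level itself yields a barrier of 23.6 kcal/mol in electronic energy above the reactant at its lowest located minimum at B3LYP-D3(BJ)/def2-SVP in the gas phase. For the balance of the step it finds a reaction energy of -36.1 kcal/mol in electronic energy between the separate, relaxed molecules of the two sides at B3LYP-D3(BJ)/def2-SVP in the gas phase.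

The basis sets come next. With the second double-zeta basis set the result is a barrier of 21.8 kcal/mol in electronic energy above the reactant at its lowest located minimum at B3LYP-D3(BJ)/6-31G(d)//B3LYP-D3(BJ)/def2-SVP in the gas phase; in electronic energy in the gas phase, the change from B3LYP-D3(BJ)/def2-SVP to B3LYP-D3(BJ)/6-31G(d)//B3LYP-D3(BJ)/def2-SVP lowers the barrier, counted from the reactant at its lowest located minimum, by 1.8 kcal/mol. The triple-zeta single point has a barrier of 22.8 kcal/mol in electronic energy above the reactant at its lowest located minimum at B3LYP-D3(BJ)/def2-TZVP//B3LYP-D3(BJ)/def2-SVP in the gas phase; in electronic energy in the gas phase, the change from B3LYP-D3(BJ)/def2-SVP to B3LYP-D3(BJ)/def2-TZVP//B3LYP-D3(BJ)/def2-SVP moves the barrier, counted from the reactant at its lowest located minimum, by 0.8 kcal/mol, which counts as about the same.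

Two further levels remain. One of them delivers a barrier of 30.4 kcal/mol in electronic energy above the reactant at its lowest located minimum at M06-2X/def2-TZVP//B3LYP-D3(BJ)/def2-SVP in the gas phase, beside a reaction energy of -34.3 kcal/mol in electronic energy between the separate, relaxed molecules of the two sides at M06-2X/def2-TZVP//B3LYP-D3(BJ)/def2-SVP in the gas phase. Against the geometry's own level, in electronic energy in the gas phase, the change from B3LYP-D3(BJ)/def2-SVP to M06-2X/def2-TZVP//B3LYP-D3(BJ)/def2-SVP raises the barrier, counted from the reactant at its lowest located minimum, by 6.7 kcal/mol. The other one returns a barrier of 29.1 kcal/mol in electronic energy above the reactant at its lowest located minimum at ωB97M-V/def2-TZVP//B3LYP-D3(BJ)/def2-SVP in the gas phase, beside a reaction energy of -37.1 kcal/mol in electronic energy between the separate, relaxed molecules of the two sides at ωB97M-V/def2-TZVP//B3LYP-D3(BJ)/def2-SVP in the gas phase. Here, in electronic energy in the gas phase, the change from B3LYP-D3(BJ)/def2-SVP to ωB97M-V/def2-TZVP//B3LYP-D3(BJ)/def2-SVP raises the barrier, counted from the reactant at its lowest located minimum, by 5.5 kcal/mol.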